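Take the step `[O:7]=[CH2:5].NO[NH:9][CH3:4]>>NO[NH:9][CH2:5][O:7][CH3:4]` and name the bonds: C5-N9 and C4-O7 have to be made, and C4-N9 has to be broken. A class means here the same pattern of bonds that form, break or change their order, between the same elements; its members are steps of two public data sets, computed anew.

What are the two molecules? One is formaldehyde: C5 carries two hydrogens and a double bond to O7, and O7 carries no other atom. The other is a short open chain of four heavy atoms. Its methyl carbon is C4, with three hydrogens, and C4 is bonded to N9. N9 bears one hydrogen and an unlabelled oxygen, and that oxygen is bonded to an unlabelled amino group at the end of the chain. Neither molecule carries a formal charge.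

Which atoms react, then? You have C4, N9, C5 and O7; the chain oxygen and the amino group stand outside the changing bonds.

What happens to the methyl group? C4-N9 breaks, and C4-O7 forms, so the methyl group passes from nitrogen to the oxygen of formaldehyde. N9 attaches to the carbon of formaldehyde: C5-N9 forms. C5-O7 drops to a single bond. All of these changes belong to the same step. At the transition state the reacting atoms form a ring of four atoms, running from C4 through N9 and C5 to O7 and back to C4.

And what is new in the product? N9 now bears C5 in place of C4, and it still carries its hydrogen and the chain oxygen. C5 bears N9, O7 and its two hydrogens, and O7 bears C5 and C4, which makes a methoxy group on C5.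

Counted from the separated molecules: electronic energies, gas phase, geometries from B3LYP-D3(BJ)/def2-SVP throughout. At M06-2X/def2-TZVP this step's barrier is 62.5 kcal/mol, at ωB97M-V/def2-TZVP 60.8 kcal/mol: a move by -1.7 kcal/mol. Eight of ten of the 121 steps of its class computed alike show a move between -2.4 kcal/mol and -0.1 kcal/mol, with a median of -1.0 kcal/mol: this step lies inside that span. Add the class's median to a barrier at M06-2X/def2-TZVP: in eight of ten or more of these steps the sum lay within 1.4 kcal/mol of the barrier at ωB97M-V/def2-TZVP; on a next step of the class allow for as much. For this step too the sum came within the allowance: 61.5 kcal/mol, 0.7 kcal/mol from its barrier at ωB97M-V/def2-TZVP; with nothing added the two barriers lie 1.7 kcal/mol apart; this step is one of the 121 steps counted.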